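Bonds made and broken, read from `C[C:9]#[CH:2].N#CCO[BH:5]OCC#N>>C/[CH:9]=[CH:2]/[B:5](OCC#N)OCC#N`: C2-B5 forms, C9-H5 forms, B5-H5 breaks. That makes two bonds formed and one broken. I check the atoms. C2 is the end carbon of `[CH:2]#[C:9]C` and keeps its own hydrogen. C9 carries the methyl group. B5 in `N#CCO[BH:5]OCC#N` holds H5 and two oxygens, and each oxygen bears a cyanomethyl group. C2-C9 is drawn triple on the left and double on the right. So B5 lands on the end carbon, and H5 lands on the carbon with the methyl group. The step drawn here, read from left to right, is a hydroboration of an alkyne by a free monomeric borane, boron and hydrogen adding to one side over four centres.

Now I fix the structures. The saddle point and the minima on both sides were optimised at B3LYP-D3(BJ)/def2-SVP in the gas phase. Every other level here is a single point on those structures. I set down my questions. How high is the saddle point above the two molecules? How far does that height differ from level to level? What energy does the whole step carry from left to right?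

I settle how to read the energies: unless the sentence names something else, read every energy as electronic energy at B3LYP-D3(BJ)/def2-SVP in the gas phase and every barrier as measured from the separated molecules. I begin with the level of the structures, where the calculation finds a barrier that comes to 19.3 kcal/mol in electronic energy above the separated molecules at B3LYP-D3(BJ)/def2-SVP in the gas phase. Now I swap the basis set and nothing else, and the single point carries a barrier that comes to 20.2 kcal/mol in electronic energy above the separated molecules at B3LYP-D3(BJ)/6-31G(d)//B3LYP-D3(BJ)/def2-SVP in the gas phase. I hold that basis set and change the functional, which brings a barrier that comes to 19.7 kcal/mol in electronic energy above the separated molecules at M06-2X/6-31G(d)//B3LYP-D3(BJ)/def2-SVP in the gas phase. Last I return to the starting basis set under another functional, and next comes a barrier that comes to 13.2 kcal/mol in electronic energy above the separated molecules at PBE0-D3(BJ)/def2-SVP//B3LYP-D3(BJ)/def2-SVP in the gas phase.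

I turn to the whole step, in the same sequence. The structures' own level assigns it a reaction energy of -52.6 kcal/mol in electronic energy between the separate, relaxed molecules of the two sides at B3LYP-D3(BJ)/def2-SVP in the gas phase. The swapped basis set comes with a reaction energy of -52.8 kcal/mol in electronic energy between the separate, relaxed molecules of the two sides at B3LYP-D3(BJ)/6-31G(d)//B3LYP-D3(BJ)/def2-SVP in the gas phase. The changed functional comes with a reaction energy of -50.8 kcal/mol in electronic energy between the separate, relaxed molecules of the two sides at M06-2X/6-31G(d)//B3LYP-D3(BJ)/def2-SVP in the gas phase. The last single point carries a reaction energy of -57.0 kcal/mol in electronic energy between the separate, relaxed molecules of the two sides at PBE0-D3(BJ)/def2-SVP//B3LYP-D3(BJ)/def2-SVP in the gas phase.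

Now I go back to the saddle point and set each barrier against the one from the level of the structures. I take the swapped basis set: with B3LYP-D3(BJ)/def2-SVP as the reference, B3LYP-D3(BJ)/6-31G(d)//B3LYP-D3(BJ)/def2-SVP moves the barrier, counted from the separated molecules, by no more than 0.9 kcal/mol, in electronic energy in the gas phase: the two values count as about the same. I move on to the changed functional: with B3LYP-D3(BJ)/def2-SVP as the reference, M06-2X/6-31G(d)//B3LYP-D3(BJ)/def2-SVP moves the barrier, counted from the separated molecules, by no more than 0.4 kcal/mol, in electronic energy in the gas phase: the two values count as about the same. I finish with the last single point: with B3LYP-D3(BJ)/def2-SVP as the reference, PBE0-D3(BJ)/def2-SVP//B3LYP-D3(BJ)/def2-SVP gives a barrier, counted from the separated molecules, that is 6.1 kcal/mol lower, in electronic energy in the gas phase.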